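The forecaster reasoned from `C=C/[CH:5]=[N+:9](/C)[CH2-:6].C[Se][CH:1]=[CH2:4]>>C=C[C@@H:5]1[N:9](C)[CH2:6][C@@H:1]([Se]C)[CH2:4]1` that the left-hand molecule was an unstabilized dipole, with nothing electron-withdrawing on either terminus. The step drawn here, read from left to right, is a 1,3-dipolar cycloaddition of an azomethine ylide to an alkene. Partner A is `C=C/[CH:5]=[N+:9](\[CH2-:6])C`, which bears C5, C6 and N9, and partner B is `[CH2:4]=[CH:1][Se]C`, which bears C1 and C4. The drawing shows a vinyl group on C5, a methyl group on N9 and a methylselanyl group on C1. Two bonds form, C5-C4 and C6-C1, and they close a ring of five atoms. C5-N9 and C4-C1 each drop to a single bond.

The forecaster expected partner A to be strongly nucleophilic and to react through its filled orbital with the empty orbital of partner B. It reasoned that selenium would donate weakly into the double bond of partner B and would also accept density into low-lying orbitals. The forecaster concluded that this alkene would be neither strongly activated nor strongly deactivated. A barrier above the complex was expected to lie between that of a plain alkene and that of an acrylate. For the two new bonds, the forecaster reasoned that the vinyl group would make C5 the less reactive terminus. It also reasoned that the unsubstituted C4 would offer that contact little resistance. The selenium-bearing C1 was thought to be the more hindered carbon, and C6 was expected to be held further out on its approach. The forecaster expected C5-C4 to be the shorter and more developed bond at the transition state, and C6-C1 to be the longer one. The forecaster inferred from a nucleophilic dipole and an exothermic ring formation that the transition state should come early, with both bonds still long.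

The calculation locates a saddle point with a single imaginary frequency of 313i cm-1, and the path runs in one stage. Take the new bond at the vinyl-bearing carbon: the optimised structure has C5-C4 at 2.44 Å at the transition state. The forecast of 2.22 Å for C5-C4 came out 0.22 Å too short. Across the ring stands C6-C1 at 2.37 Å. The forecast of 2.48 Å for C6-C1 came out 0.11 Å too long, which counts as a hit. The guess that C5-C4 would be the shorter of the two bonds, however, did not hold. Ring closure brings C5-C4 at 1.56 Å at the product end of the path and C6-C1 at 1.56 Å.

How far have the bonds come at the saddle point? Charges are IAO charges and bond orders are Wiberg bond orders in the IAO basis, at B3LYP-D3(BJ)/def2-SVP. The two new contacts carry a bond order of 0.27 for C5-C4 at the transition state and a bond order of 0.29 for C6-C1. The other bonds of the reacting ring show a bond order of 1.26 for C5-N9, a bond order of 1.64 for C4-C1 and a bond order of 1.33 for N9-C6. C5-C4 has made 24% of its change in bond order, and C6-C1 has made 26% of its change in bond order. On average the two forming bonds stand at 25% of their change in bond order. Between the two stands a synchronicity of 0.95 at the transition state. The blind forecast that the transition state would be early holds: this is an early transition state.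

Charge moves between the partners as well: partner A has given up 0.16 e of charge at the transition state, and partner B has taken up 0.16 e of charge at the transition state. On the orbital side, the gap from the HOMO of partner B to the LUMO of partner A at B3LYP-D3(BJ)/def2-SVP, 4.8 eV, is larger than the gap from the HOMO of partner A to the LUMO of partner B at B3LYP-D3(BJ)/def2-SVP, 4.2 eV.

Energies come next. The level is ωB97M-V/def2-TZVP//B3LYP-D3(BJ)/def2-SVP in the gas phase and the energies are given in electronic energy, unless something else is named; a barrier is counted from the complex of the two partners. Bringing the partners into their saddle-point shapes has its price: the electronic distortion energy of partner A at B3LYP-D3(BJ)/def2-SVP in the gas phase, 8.2 kcal/mol, and that of partner B, 8.4 kcal/mol, are about the same. Against this stands an electronic interaction energy of -19.4 kcal/mol between the two distorted partners at the transition state at B3LYP-D3(BJ)/def2-SVP in the gas phase. The whole step carries a reaction energy in electronic energy between the minima at the two ends of the path at ωB97M-V/def2-TZVP//B3LYP-D3(BJ)/def2-SVP in the gas phase that comes to -58.3 kcal/mol. What remains is the height of the barrier. On the geometries optimised at B3LYP-D3(BJ)/def2-SVP, the saddle point's and those of the minima on both sides, the barrier in electronic energy above the complex of the two partners in the gas phase comes to 3.2 kcal/mol at B3LYP-D3(BJ)/def2-SVP, 4.3 kcal/mol at B3LYP/6-31G(d), 1.4 kcal/mol at PBE0-D3(BJ)/def2-SVP, 5.1 kcal/mol at ωB97X-D/def2-TZVP and 3.6 kcal/mol at ωB97M-V/def2-TZVP. The blind forecast of 12.0 kcal/mol for the barrier in electronic energy above the complex of the two partners at ωB97M-V/def2-TZVP//B3LYP-D3(BJ)/def2-SVP in the gas phase came out 8.4 kcal/mol too high.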